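`C/[CH:3]=[CH:1]\N.C=[CH:9][NH2:7]`

Which bonds do you have to make and break among C1, C3, C9 and N7? Look at the reaction as drawn: `C/[CH:3]=[CH:1]\N.C=[CH:9][NH2:7]>>C=[CH:9][CH:3](C)[CH:1](N)[NH2:7]`. The steps of one class all share one pattern of changing bonds between the same elements; in this step a carbon-carbon bond forms, a carbon-nitrogen bond forms, a carbon-nitrogen bond breaks and a carbon-carbon double bond becomes a single bond; the members are steps that start from two molecules, taken from a public data set and computed anew. For the class it counts which bonds change and which of them share an atom, nothing else in the molecules; no member has more than 10 non-hydrogen atoms.

What are the two molecules? The aminopropene is a chain of three carbons: C1 and C3 share the double bond, C3 carries a methyl group and a hydrogen, and C1 carries an amino group and a hydrogen. The vinylamine has two carbons: C9 carries a hydrogen and the amino nitrogen N7, and its double bond runs to an unlabelled methylene end.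

What happens at the labelled atoms? C3-C9 forms and joins the two carbon skeletons. C1-N7 forms as well, N7-C9 breaks, and C1-C3 drops to a single bond. Where do you find these atoms at the saddle point? There C1, C3, C9 and N7 form a ring of four atoms.

And what is new in the product? C3 now bears the methyl group, a hydrogen, C1 and the vinyl group built on C9. C1 now bears two amino groups, one of them through N7, beside its hydrogen and C3.

In this class two molecules meet at the saddle point; its barriers here are measured from the separated molecules, at B3LYP-D3(BJ)/def2-SVP, gas phase, on that level's own geometries and harmonic frequencies. A barrier with zero-point energy is the electronic barrier plus the change in the energy that vibrations retain at absolute zero. For this step the calculation gives 55.8 kcal/mol in electronic energy and 56.8 kcal/mol with zero-point energy: its correction is +1.0 kcal/mol. +1.1 kcal/mol is the median correction over 210 of the class's steps, and +0.3 kcal/mol to +1.9 kcal/mol holds four in five of them; the step told here lies inside that range. On a further step of the class add 1.1 kcal/mol to the electronic barrier and keep a margin of 0.8 kcal/mol: that held in at least four of five counted steps. The rule's answer for this step is 56.9 kcal/mol, the calculated barrier 56.8 kcal/mol; they part by 0.1 kcal/mol: inside the margin.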